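We begin at the reactant end of the path, with the two molecules side by side on the board: `CC[C:3]#[N+:6][O-:5]` and `CCO[C:7]#[CH:9]`. Take the nitrile oxide on the left. C3 carries the ethyl group and is triply bonded to N6; N6 bears a formal positive charge and is bonded to O5, which bears a formal negative charge. So C3 and O5 are the two ends of a three-atom chain. Now the alkyne. C7 and C9 are joined by a triple bond, C7 carries the ethoxy group through its oxygen, and C9 carries a hydrogen.

On the right of the arrow we write `CCO[c:7]1[o:5][n:6][c:3](CC)[cH:9]1`. Reading round that five-membered ring we meet C7, O5, N6, C3 and C9, and then C7 again; the ethoxy group stays on C7, the ethyl group stays on C3, and the hydrogen stays on C9. As drawn, from left to right, this step is a 1,3-dipolar cycloaddition of a nitrile oxide to an alkyne.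

Comparing the two sides of the arrow, we see which atoms have new neighbours: C3 is now bonded to C9, and O5 is now bonded to C7. Two bonds form, C3-C9 and O5-C7, and those two bonds close the ring. The atoms that were linked stay linked: C3 to N6, N6 to O5, C7 to C9.

To follow this along the path we need two conventions on the board. The level is B3LYP-D3(BJ)/def2-SVP in the gas phase, the energies are given in electronic energy and a barrier is counted from the complex of the two partners, unless something else is named. The bond orders are of Wiberg's kind, in the IAO basis and the charges are IAO charges.

Our opening question is about position. Where on the path does the transition state lie? The transition state is reached at 16% of the stretch of the path in which the bonds change. The two new bonds are the ones to read there, C3-C9 and O5-C7. 16% of the way along the stretch of the path in which the bonds change, the electronic energy at B3LYP-D3(BJ)/def2-SVP in the gas phase lies 14.6 kcal/mol above the complex of the two partners; C3-C9 measures 2.15 Å (bond order 0.28), O5-C7 measures 2.72 Å (0.13).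

How high is the barrier? The calculation gives a 14.6 kcal/mol barrier above the complex of the two partners, in electronic energy at B3LYP-D3(BJ)/def2-SVP in the gas phase. Right beside it we write an 18.3 kcal/mol barrier above the complex of the two partners, in electronic energy at ωB97M-V/def2-TZVP//B3LYP-D3(BJ)/def2-SVP in the gas phase.

Now we turn to the pair of forming bonds. Do C3-C9 and O5-C7 change together, or one after the other? Along the path O5-C7 lags behind C3-C9. We can give each bond a place on the path. Where is each one half changed? C3-C9 is half changed at 32% of the stretch of the path in which the bonds change, and O5-C7 is half changed at 63% of that stretch. The path has a single stage.

We carry on along the path to read C3-C9 and O5-C7 once more. 98% of the way along the stretch of the path in which the bonds change, the electronic energy at B3LYP-D3(BJ)/def2-SVP in the gas phase lies 74.2 kcal/mol below the complex of the two partners; C3-C9 measures 1.44 Å (bond order 1.20), O5-C7 measures 1.47 Å (1.02). The path goes on beyond the point at 98% of that stretch: the energy there is still 8.9 kcal/mol above the minimum at the product end of the path. For the step as a whole we write a reaction energy that comes to -83.1 kcal/mol between the minima at the two ends of the path, in electronic energy at B3LYP-D3(BJ)/def2-SVP in the gas phase.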